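Two groups flank the reacting chain in `CO[C:5](=[O:6])[N-:9][N+:7]#[C:1]C1OCCO1>>CO[c:5]1[o:6][c:1](C2OCCO2)[n:7][n:9]1`. A methoxycarbonyl group sits on N9, the nitrogen with the negative charge, so C5 carries the carbonyl oxygen O6 and a methoxy group. N9 is joined to N7, which bears the positive charge and a triple bond to C1. On C1 sits a saturated five-membered ring, attached through its carbon that stands between two oxygen atoms. The starting molecule holds one open chain of reacting atoms, O6, C5, N9, N7 and C1, with O6 at one end and C1 at the other. There is one molecule on each side of the arrow, and no partner comes in. The two ends of the chain join as the C1-O6 bond forms, the one new bond of the drawing, and no bond is drawn as breaking. In the same step C5-O6 drops to a single bond, N9-C5 rises to a double bond, and C1-N7, triple in the drawing, drops to a double bond. The product is neutral, and its new five-membered ring has O6 between C1 and C5.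

Of this reaction's class 31 reactions are computed by us and summarised on a card (the numbers of one class's reactions, counted together); each is, as drawn, a ring closure of an N-acyl nitrile imine to a 1,3,4-oxadiazole; they all start from a nitrile imine with a methoxycarbonyl group on the end nitrogen and a carbon group on the nitrile carbon. All energies here are electronic, at ωB97M-V/def2-TZVP//B3LYP-D3(BJ)/def2-SVP in the gas phase, and a barrier is measured from the minimum at the reactant end of the path. Eight of ten barriers of the card lie between 6.4 kcal/mol and 7.9 kcal/mol; the median is 7.0 kcal/mol. For a member left out, the estimate by the others' median lies 0.6 kcal/mol from its calculated barrier on the mean; it comes within two kcal/mol for 90% of the members. Without this reaction in the count the card's median, its estimate, is 7.0 kcal/mol. 6.9 kcal/mol is the barrier from this reaction's own calculation. Among the card's barriers this one lies inside the span that holds eight of ten. The estimate came out 0.1 kcal/mol too high, a miss smaller than the card's mean error of 0.6 kcal/mol. At the saddle point, C1-O6 measures 2.17 Å to 2.24 Å in eight of ten of the card's reactions, 2.23 Å by the card's estimate and 2.23 Å in the calculation.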